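What can be trusted before any calculation is the drawing itself, so a sceptic starts by checking it atom by atom. The molecule is `C[C@@:8]1([CH:5]=O)[CH:1]=[CH:6][CH:3]=[C:7]1CC#N`, a five-membered carbon ring with two double bonds. C8 is the saturated ring carbon; it carries a methyl group and a formyl group, whose carbon is C5. Its two ring neighbours are not alike. C1 carries only hydrogen and is double-bonded to C6. C7 carries a cyanomethyl group and is double-bonded to C3.

What has to be known next is what can move. The formyl group can leave C8 for either neighbour, and each choice is a path of its own.

The shift away from the group is drawn as `C[C@@:8]1([CH:5]=O)[CH:1]=[CH:6][CH:3]=[C:7]1CC#N>>C[C:8]1=[C:7](CC#N)[CH:3]=[CH:6][C@H:1]1[CH:5]=O`. Here C5-C1 forms and C5-C8 breaks. C8-C7 rises to a double bond and C6-C3 rises to a double bond, while C1-C6 drops to a single bond and C3-C7 drops to a single bond. The product `C[C:8]1=[C:7](CC#N)[CH:3]=[CH:6][C@H:1]1[CH:5]=O` has the formyl group on C1, beside a hydrogen.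

The shift onto the substituted carbon is drawn as `C[C@@:8]1([CH:5]=O)[CH:1]=[CH:6][CH:3]=[C:7]1CC#N>>C[C:8]1=[CH:1][CH:6]=[CH:3][C@:7]1(CC#N)[CH:5]=O`. Here C5-C7 forms and C5-C8 breaks. C8-C1 rises to a double bond and C3-C6 rises to a double bond, while C7-C3 drops to a single bond and C6-C1 drops to a single bond. The product `C[C:8]1=[CH:1][CH:6]=[CH:3][C@@:7]1([CH:5]=O)CC#N` has the formyl group and the cyanomethyl group both on C7.

Does the methyl group take part? It stays on C8 in both products. The cyano group at the end of the side chain is also the same on both sides. Both paths break C5-C8, and they differ in the bond that forms. Nothing in the drawing says how high either barrier stands.

One would expect the difference between the paths to come from the carbon that receives C5. The forecaster reasoned that landing on C1 would leave that side of the bridging transition state open. It reasoned that landing on C7 would build a quaternary centre. The cyanomethyl group should stand near the incoming formyl carbon. Pyramidalizing C7 should cost more than pyramidalizing a carbon that holds only hydrogen. The forecaster thought that the cyanomethyl group would withdraw electrons mildly by induction, and that a migrating formyl group would prefer an electron-rich terminus. The forecaster expected that the shift away from the group would have the lower barrier. The forecaster guessed a size for the gap as well.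

The level is ωB97M-V/def2-TZVP//B3LYP-D3(BJ)/def2-SVP in the gas phase and the energies are given in electronic energy, unless something else is named; a barrier is counted from the reactant at its lowest located minimum. On the order of the two barriers, the blind forecast that the shift away from the group path would have the lower barrier does not hold: the barrier in electronic energy above the reactant at its lowest located minimum at ωB97M-V/def2-TZVP//B3LYP-D3(BJ)/def2-SVP in the gas phase on the shift onto the substituted carbon path, 14.0 kcal/mol, is lower than that on the shift away from the group path, 15.8 kcal/mol. The blind forecast of 2.5 kcal/mol for the gap by which the shift away from the group path would lie below the other, both barriers taken in electronic energy above the reactant at its lowest located minimum at ωB97M-V/def2-TZVP//B3LYP-D3(BJ)/def2-SVP in the gas phase, came out 4.3 kcal/mol too large.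

Two barriers alone leave the geometry of each saddle point open. How far from its old and its new carbon does C5 stand? C5-C1 at the transition state of the shift away from the group path, 1.87 Å, and C5-C8, 1.88 Å, are about the same. On the other path, C5-C7 at the transition state of the shift onto the substituted carbon path, 1.87 Å, and C5-C8, 1.86 Å, are about the same.

What is the gap between the two barriers, stated plainly? The barrier in electronic energy above the reactant at its lowest located minimum at ωB97M-V/def2-TZVP//B3LYP-D3(BJ)/def2-SVP in the gas phase of the shift away from the group path lies 1.8 kcal/mol above that of the shift onto the substituted carbon path. Put as a choice between the two routes, the shift onto the substituted carbon path is favoured over the shift away from the group path, of the paths computed.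

Next comes the bonding at the saddle points. Bond orders are Wiberg bond orders in the IAO basis, at B3LYP-D3(BJ)/def2-SVP. Where does each saddle point stand between reactant and product? The transition state is central in both paths. And what of the breaking bond and the progress of the bonds that form and break? The two paths are about the same in the C5-C8 distance, the mean share of their change in bond order that the two forming and breaking bonds have made and the synchronicity, all at the transition state.

The two products remain to be compared. The reaction energy in electronic energy between the separate, relaxed molecules of the two sides at ωB97M-V/def2-TZVP//B3LYP-D3(BJ)/def2-SVP in the gas phase on the shift onto the substituted carbon path, -1.3 kcal/mol, is lower than that on the shift away from the group path, 0.2 kcal/mol.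

One comparison remains. The barrier in electronic energy above the reactant at its lowest located minimum at B3LYP-D3(BJ)/def2-SVP in the gas phase on the shift away from the group path, 14.7 kcal/mol, is higher than that on the shift onto the substituted carbon path, 12.8 kcal/mol.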